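Which bonds have to be made and broken in `C[O:8][C:2][CH2:5]c1ccccc1Cl>>C[O:8]/[CH:2]=[CH:5]\c1ccccc1Cl`? As drawn, from left to right, this step is a 1,2-shift of hydrogen in a singlet carbene. H5-C2 has to form and H5-C5 has to break, and H5 is the one atom that changes its partner. No other molecule takes part: the same atoms stand on both sides of the arrow, so one molecule simply becomes an isomer of itself.

The reactant `C[O:8][C:2][CH2:5]c1ccccc1Cl` is a neutral carbene, and C2 is its carbene carbon. As drawn, C2 has two bonds, one to O8 and one to C5, and it bears no hydrogen. O8 is the oxygen of a methoxy group, linking C2 to a methyl carbon. C5 is a methylene carbon that bears two hydrogens, H5 and a second one without a label, along with a benzene ring. That six-membered ring has four hydrogens of its own and a chlorine on the ring carbon next to the one joined to C5. None of the ring's bonds stands among those that change, and neither does the bond to chlorine. C2 and C5 are neighbours, so H5 passes between two atoms that are already bonded to each other.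

In the product `C[O:8]/[CH:2]=[CH:5]\c1ccccc1Cl`, C5-C2 rises to a double bond. C2 now bears the former H5 and O8, while C5 bears its unnamed hydrogen and the ring. As drawn, the methoxy group and the ring stand on the same side of the new double bond, and O8 is joined to C2 by a single line on both sides of the arrow.

Geometries from B3LYP-D3(BJ)/def2-SVP; on them electronic energies in the gas phase, barriers from the reactant at its lowest located minimum. From B3LYP-D3(BJ)/def2-SVP to B3LYP-D3(BJ)/def2-TZVP this step's barrier goes from 22.3 kcal/mol to 23.5 kcal/mol: by +1.2 kcal/mol. Among the 117 steps of its class computed alike the median move is +1.0 kcal/mol; between +0.3 kcal/mol and +1.8 kcal/mol lie eight of ten: this step lies inside that span. Add the class's median to a barrier at B3LYP-D3(BJ)/def2-SVP: in eight of ten or more of these steps the sum lay within 0.8 kcal/mol of the barrier at B3LYP-D3(BJ)/def2-TZVP; on a next step of the class allow for as much. On this step itself 22.3 kcal/mol with the median added gives 23.3 kcal/mol, 0.2 kcal/mol from the 23.5 kcal/mol at B3LYP-D3(BJ)/def2-TZVP: within that allowance; taken as it is, the barrier at B3LYP-D3(BJ)/def2-SVP misses that at B3LYP-D3(BJ)/def2-TZVP by 1.2 kcal/mol; this step is itself among the 117 steps counted.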